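`N#C[C:1]([CH:9]=[CH2:5])=[CH2:2].CN(C)C(=O)[CH:7]=[CH2:3]`

Six atoms make up the ring in which the bonds change: C1, C2, C3, C7, C5 and C9. Four of them, C2, C1, C9 and C5, belong to the diene, and two, C3 and C7, belong to the partner with the dimethylamide group. Drawn for the cyano member, the reaction is `N#C[C:1]([CH:9]=[CH2:5])=[CH2:2].CN(C)C(=O)[CH:7]=[CH2:3]>>CN(C)C(=O)[C@@H:7]1[CH2:5][CH:9]=[C:1](C#N)[CH2:2][CH2:3]1`. Two bonds form: C5-C7 closes the ring on one side and C2-C3 closes it on the other. C9-C1 rises to a double bond. C5-C9 drops to a single bond, C1-C2 drops to a single bond, and C7-C3 drops to a single bond. The drawn product, `CN(C)C(=O)[C@@H:7]1[CH2:5][CH:9]=[C:1](C#N)[CH2:2][CH2:3]1`, is a six-membered ring with a double bond between C1 and C9. C1 and C7 stand opposite each other in that ring, with two atoms between them on either side.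

What differs from member to member, and where does it sit? The members differ in one place, the group on C1. That carbon gains no new bond of its own. It stands in the middle of the diene, joined to C2 directly and to C5 through C9. Three of the groups reach C1 through a carbon atom: the cyano group in `[CH2:5]=[CH:9][C:1](=[CH2:2])C#N`, the trifluoromethyl group in `[CH2:5]=[CH:9][C:1](=[CH2:2])C(F)(F)F` and the methyl group in `[CH2:5]=[CH:9][C:1](=[CH2:2])C`. The methoxy group in `[CH2:5]=[CH:9][C:1](=[CH2:2])OC` reaches it through oxygen. In `[CH2:5]=[CH:9][C:1](=[CH2:2])F` and `[CH2:5]=[CH:9][C:1](=[CH2:2])Cl` a halogen atom sits directly on C1. The other partner is the same throughout, `[CH2:3]=[CH:7]C(=O)N(C)C`, with the dimethylamide group on C7 and a methylene end at C3. C2-C3 therefore joins two methylene ends, while C5-C7 joins a methylene end to the carbon that bears the dimethylamide group.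

How high is the climb for each group on C1? The level is ωB97M-V/def2-TZVP//B3LYP-D3(BJ)/def2-SVP in the gas phase and the energies are given in electronic energy, unless something else is named; a barrier is counted from the separated molecules. Each member's transition state is the endo one; the exo paths are not compared here. Among the computed barriers, two dienes linked through different atoms make one pair: the barrier in electronic energy above the separated molecules at ωB97M-V/def2-TZVP//B3LYP-D3(BJ)/def2-SVP in the gas phase for the cyano member, 15.7 kcal/mol, and that for the methoxy member, 16.2 kcal/mol, are about the same. A halogen on C1 and a carbon-linked group make another: the barrier in electronic energy above the separated molecules at ωB97M-V/def2-TZVP//B3LYP-D3(BJ)/def2-SVP in the gas phase for the trifluoromethyl member, 14.8 kcal/mol, is lower than that for the chloro member, 16.9 kcal/mol. The diene `C=CC(=C)C` faces a 16.4 kcal/mol barrier in electronic energy above the separated molecules at ωB97M-V/def2-TZVP//B3LYP-D3(BJ)/def2-SVP in the gas phase for the methyl member. The diene `C=CC(=C)F` faces a 17.9 kcal/mol barrier in electronic energy above the separated molecules at ωB97M-V/def2-TZVP//B3LYP-D3(BJ)/def2-SVP in the gas phase for the fluoro member. Across the six, the calculation finds a range of 3.1 kcal/mol between the lowest and the highest value of the barrier in electronic energy above the separated molecules at ωB97M-V/def2-TZVP//B3LYP-D3(BJ)/def2-SVP in the gas phase in the series.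

Now the two new bonds. Bond orders are Wiberg bond orders in the IAO basis, at B3LYP-D3(BJ)/def2-SVP. Where on the path does the saddle point stand? The transition state is early in all six members.

Which of the two new bonds has come further there? With oxygen on C1, C2-C3 has covered 46% of the way to its product bond order at the transition state of the methoxy member, and C5-C7 has covered 19% of the way to its product bond order. For the cyano group, C2-C3 has covered 45% of the way to its product bond order at the transition state of the cyano member, and C5-C7 has covered 24% of the way to its product bond order. With the trifluoromethyl group in place, C2-C3 has covered 43% of the way to its product bond order at the transition state of the trifluoromethyl member, and C5-C7 has covered 26% of the way to its product bond order. The remaining dienes give the same answer: at the transition state of the methyl member, C2-C3 is further along than C5-C7. For the two halogens, at the transition state of the chloro member, C5-C7 is less advanced than C2-C3, and at the transition state of the fluoro member, C5-C7 is less advanced than C2-C3.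

How long is C5-C7 at that point in each member? In rising order of the length of C5-C7 at the transition state: the fluoro member, 2.47 Å, and the methyl member, 2.47 Å, and the chloro member, 2.48 Å, and the trifluoromethyl member, 2.48 Å, about the same; the cyano member, 2.52 Å; the methoxy member, 2.65 Å.

How evenly do the two new bonds change across the six members? In rising order of the synchronicity at the transition state: the methoxy member, 0.59; the cyano member, 0.71, and the methyl member, 0.73, and the chloro member, 0.74, and the fluoro member, 0.74, and the trifluoromethyl member, 0.75, about the same.

One quantity remains, the energy of the whole change from the separated molecules to the ring. The ring `CN(C)C(=O)[C@@H]1CC=C(C#N)CC1` comes with a reaction energy of -50.1 kcal/mol in electronic energy between the separate, relaxed molecules of the two sides at ωB97M-V/def2-TZVP//B3LYP-D3(BJ)/def2-SVP in the gas phase for the cyano member. Its methoxy counterpart `COC1=CC[C@H](C(=O)N(C)C)CC1` comes with a reaction energy of -47.8 kcal/mol in electronic energy between the separate, relaxed molecules of the two sides at ωB97M-V/def2-TZVP//B3LYP-D3(BJ)/def2-SVP in the gas phase for the methoxy member. Among the halogens, `CN(C)C(=O)[C@H]1CC=C(F)CC1` has a reaction energy of -47.9 kcal/mol in electronic energy between the separate, relaxed molecules of the two sides at ωB97M-V/def2-TZVP//B3LYP-D3(BJ)/def2-SVP in the gas phase for the fluoro member. Beside it, `CN(C)C(=O)[C@@H]1CC=C(Cl)CC1` has a reaction energy of -49.1 kcal/mol in electronic energy between the separate, relaxed molecules of the two sides at ωB97M-V/def2-TZVP//B3LYP-D3(BJ)/def2-SVP in the gas phase for the chloro member. The ring `CN(C)C(=O)[C@H]1CC=C(C(F)(F)F)CC1` has a reaction energy of -51.5 kcal/mol in electronic energy between the separate, relaxed molecules of the two sides at ωB97M-V/def2-TZVP//B3LYP-D3(BJ)/def2-SVP in the gas phase for the trifluoromethyl member. Then `CC1=CC[C@H](C(=O)N(C)C)CC1` has a reaction energy of -47.7 kcal/mol in electronic energy between the separate, relaxed molecules of the two sides at ωB97M-V/def2-TZVP//B3LYP-D3(BJ)/def2-SVP in the gas phase for the methyl member. Does the reaction energy go along with the barrier here? Among the six members, in every pair that differs in both, the lower barrier in electronic energy above the separated molecules at ωB97M-V/def2-TZVP//B3LYP-D3(BJ)/def2-SVP in the gas phase goes with the lower reaction energy between the separate, relaxed molecules of the two sides; in three further pairs the barrier differs though the reaction energy does not.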